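`CC(=O)[C@@H:8]([CH2:6]c1ccccc1)[O:9][CH:7]=[O:1]>>CC(=O)/[CH:8]=[CH:6]\c1ccccc1.[O:9]=[CH:7][OH:1]`

`CC(=O)[C@@H:8]([CH2:6]C(C)C)[O:9][CH:7]=[O:1]>>CC(=O)/[CH:8]=[CH:6]\C(C)C.[O:9]=[CH:7][OH:1]`

Each of the two reactions drawn here, read from left to right, is an ester pyrolysis (syn elimination of an acid from a carboxylic or carbonic ester).

Common to the phenyl member and the isopropyl member is a methyl ketone whose carbonyl carbon is attached to C8, a stereocentre carrying one hydrogen. C8 also bears the formate group through O9, with O9 bonded to C7, the formyl carbon, and C7 doubly bonded to O1. The neighbouring carbon C6 is a methylene unit that holds H6. In both reactions the same changes take place. The H6-O1 bond forms, while the H6-C6 bond and the C8-O9 bond break. C6-C8 rises to a double bond, O9-C7 rises to a double bond, and C7-O1 drops to a single bond. H6, O1, C7, O9, C8 and C6 are the reacting atoms, and they form a ring of six atoms in the transition state. The one group that differs is the remaining substituent on C6: a phenyl ring in the phenyl member, an isopropyl group in the isopropyl member. It is bonded directly to C6, a reacting atom whose bond to H6 breaks. One product in each reaction is formic acid, in which the former H6 is bonded to O1. The other is an unsaturated ketone with its acetyl group on C8 and the varied group on C6, drawn cis across the C6-C8 double bond.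

Which barrier is the lower is said only for gaps over 1.0 kcal/mol; the geometries come from the gas phase for both media; the barriers are given in electronic energy, all of them at B3LYP-D3(BJ)/def2-SVP; for either member a barrier is the height above the reactant at its lowest located minimum.

In the gas phase the calculation gives 51.1 kcal/mol for the phenyl member and 48.4 kcal/mol for the isopropyl member; between the two lies a gap of 2.7 kcal/mol, the isopropyl member being the lower.

The phenyl member's barrier stands at 50.6 kcal/mol and the isopropyl member's at 48.5 kcal/mol in a conductor-like polarizable continuum model of toluene; between the two lies a gap of 2.1 kcal/mol, the isopropyl member being the lower.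

Set against the gas phase, the conductor-like model of toluene moves the phenyl member's barrier by -0.5 kcal/mol and the isopropyl member's by +0.1 kcal/mol; the gap between the two, counted as the isopropyl member's barrier less the phenyl member's, changes from -2.7 kcal/mol to -2.1 kcal/mol, by 0.6 kcal/mol.

Taking the counted pairs of the class together, 204 pairs of 220 reactions, barriers move by 0.3 kcal/mol in the median, gaps by 0.4 kcal/mol, each taken without its sign; in eight of ten pairs the gap moves by 0.8 kcal/mol at most; of the 146 pairs whose gap is called in the gas phase, the order in the conductor-like model of toluene is the same in 141, the reverse in none and too close to call in 5; the class's count takes in this pair too.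

For a further pair of this class, what the gap is in the gas phase serves as the estimate in the conductor-like model of toluene, and eight of ten stay within 0.8 kcal/mol of that; a barrier's own median move, 0.3 kcal/mol, does not exceed a gap's 0.4 kcal/mol; these numbers are on the change of medium alone, not on how true the continuum model is.

Here the gap moves by 0.6 kcal/mol, which is within the allowance of 0.8 kcal/mol; and the order stands: the lower barrier is the isopropyl member's in the gas phase and in the conductor-like model of toluene.

How often such an estimate holds was counted on some computed cases of the class; for further cases it may hold less often.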